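The forecaster could see the structures as drawn, the bonds that change, the level and the medium, and it could see no computed number of any kind. The step as drawn is `c1cc(-c2cc[c:4]([N+:1]#[C-:9])cc2)ccn1>>c1cc(-c2cc[c:4]([C:9]#[N:1])cc2)ccn1`. As drawn, from left to right, this step is a rearrangement of an isocyanide to a nitrile. Two six-membered rings are joined by a single bond, and one of them is a pyridine ring. On the left, the ring carbon C4 carries N1, which bears a formal positive charge and is triply bonded to C9, which bears a formal negative charge. On the right, C4 carries C9, and C9 is triply bonded to N1. C4 stands para to the link between the rings, and the ring nitrogen of the pyridine stands para to that same link. The bond C4-C9 forms and the bond C4-N1 breaks, while the carbon-nitrogen triple bond is drawn on both sides.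

The forecaster pictured the two-atom fragment pivoting about C4. It reasoned that C4 would bridge the triple bond side-on at the transition state. The forecaster reasoned that the fragment would keep its own bond throughout. It argued that C4 would have to lose part of its bond to N1 before it gained a bond to C9. The forecaster expected the aryl ring to help slightly, since it should delocalise the partial positive charge on C4. The remote pyridine ring was thought to be too far away to change much. From these points the forecaster inferred a figure for the barrier. The two partial bonds should be almost equal in length, and both should be stretched well beyond normal single bonds. The forecaster expected the carbon-carbon bond to be a hair shorter than the carbon-nitrogen bond. The forecaster reasoned that an exothermic step might bring an early transition state, but it concluded that side-on bridging would force a symmetric structure. It concluded that the transition state would be central.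

For what follows, energies are given in electronic energy at ωB97M-V/def2-TZVP//B3LYP-D3(BJ)/def2-SVP in the gas phase, unless something else is named, and a barrier is counted from the reactant at its lowest located minimum. The step as a whole comes with a reaction energy of -19.7 kcal/mol in electronic energy between the separate, relaxed molecules of the two sides at ωB97M-V/def2-TZVP//B3LYP-D3(BJ)/def2-SVP in the gas phase. Along the path the bonds change in one stage. Does a surrounding medium alter the climb? Going from the gas phase to the SMD (solvation model based on density) continuum model of toluene at B3LYP-D3(BJ)/def2-SVP, in electronic energy, moves the barrier, counted from the reactant at its lowest located minimum, by 0.3 kcal/mol, which counts as about the same. Going from the gas phase to the SMD (solvation model based on density) continuum model of acetonitrile at B3LYP-D3(BJ)/def2-SVP, in electronic energy, moves the barrier, counted from the reactant at its lowest located minimum, by 0.5 kcal/mol, which counts as about the same. Across the methods used, with the saddle point and the minima on both sides kept as optimised at B3LYP-D3(BJ)/def2-SVP, the barrier in electronic energy above the reactant at its lowest located minimum in the gas phase comes to 42.1 kcal/mol at B3LYP-D3(BJ)/def2-SVP, 39.3 kcal/mol at B3LYP-D3(BJ)/def2-TZVP, 38.1 kcal/mol at M06-2X/def2-TZVP, 38.9 kcal/mol at ωB97X-D/def2-TZVP and 37.2 kcal/mol at ωB97M-V/def2-TZVP. The blind forecast of 37.0 kcal/mol for the barrier in electronic energy above the reactant at its lowest located minimum at ωB97M-V/def2-TZVP//B3LYP-D3(BJ)/def2-SVP in the gas phase lies 0.2 kcal/mol under the calculated value and counts as a hit.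

The geometry of the crossing comes next. The optimised structure has a single imaginary frequency of 391i cm-1. Of the stretching of the two forming and breaking bonds in the imaginary mode, C4-N1 makes up 81%. Along the path, the calculation has C4-C9 measuring 1.63 Å at the transition state and then C4-C9 measuring 1.43 Å at the product end of the path. The blind forecast of 1.82 Å for C4-C9 at the transition state is 0.19 Å longer than the calculated value. The carbon-nitrogen bond runs from C4-N1 measuring 1.38 Å at the reactant end of the path to C4-N1 measuring 1.78 Å at the transition state. The forecast of 1.85 Å for C4-N1 is 0.07 Å longer than the calculated value and counts as a hit.

How far have the two bonds come? Charges are IAO charges and bond orders are Wiberg bond orders in the IAO basis, at B3LYP-D3(BJ)/def2-SVP. The partial bonds carry a bond order of 0.69 for C4-C9 at the transition state and a bond order of 0.45 for C4-N1. C4-C9 stands at 62% of its change in bond order, and C4-N1 stands at 59% of its change in bond order. The two forming and breaking bonds have made 61% of their change in bond order on average, alongside a synchronicity of 0.97 at the transition state. The blind forecast that the transition state would be central does not hold: the transition state is late.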